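What length does the forming bond reach at the transition state of `c1c([c:4]c(N(C(=O)[C@@H]2CCCN2S(c2c3c(ccc2)cccn3)(=O)=O)C[CH:3]=[CH2:6])c(c1)C)OC>>C1[C@@H:3]([c:4]2c(c(ccc2OC)C)N1C(=O)[C@@H]1CCCN1S(=O)(=O)c1cccc2c1nccc2)[CH2:6]`, and how large is the barrier?

C4 is the ring carbon that carries the unpaired electron. It sits between the carbon bearing the methoxy group and the carbon bearing the nitrogen, and the ring carbon next to that nitrogen-bearing carbon on its other side carries a methyl group. The nitrogen holds the allyl arm, whose methylene links it to C3, and C3 is doubly bonded to the terminal carbon C6. The same nitrogen also carries the carbonyl group of a proline sulfonamide. C3-C4 forms, C6-C3 turns into a single bond, and C6 bears the unpaired electron in the product.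

This is a five-membered ring closure by an aryl radical on an allyl group.

The forecaster reasoned that an aryl radical would be very reactive and that the step would trade a pi bond for a strong sigma bond. The forecaster expected a strongly exothermic step and an early transition state with a long forming bond and little distortion of the alkene. The forecaster judged the short tether well suited to this closure. The forecaster expected a very fast closure with a low electronic barrier, and it reasoned that freezing the rotors of the allyl arm would add some entropy cost to the free energy barrier.

For the alkene, the computation gives C6-C3 of length 1.32 Å at the path's reactant end. The forming bond and the alkene bond come out as C3-C4 at 2.25 Å at the transition state and C6-C3 at 1.35 Å at the saddle point. The forecast of 2.31 Å for C3-C4 turned out 0.06 Å too long. The closed ring shows C3-C4 at 1.53 Å at the path's end and C6-C3 at 1.48 Å at the end of the path.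

On to the energies, where gas-phase free energy (298 K, 1 atm, Grimme's treatment of low modes) is meant, measured from the reactant-side minimum. The origin of the coordinates and energies is OrbMol v2 (a neural network potential). This closure has a barrier that comes to 8.1 kcal/mol. The blind guess of 6.5 kcal/mol for the barrier ended up 1.6 kcal/mol too low. The step comes with a -25.8 kcal/mol reaction energy from one end of the path to the other. The barrier belongs to a single initial conformer. The potential was built to copy ωB97M-V with def2-TZVPD.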